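Start with what you can read off the drawing: `C[C:7]([CH:3]=[CH2:1])=[CH2:4].COC(=O)[C:2](Br)=[CH2:5]>>COC(=O)[C@:2]1(Br)[CH2:4][C:7](C)=[CH:3][CH2:1][CH2:5]1`. On the right-hand partner, C2 carries a bromine and the ester group, and its neighbour C5 is a bare methylene end. On the diene, C1 and C4 are the two outer carbons, and the inner carbon C7 carries a methyl group. Two bonds form, C1-C5 and C4-C2, and the product `COC(=O)[C@@:2]1(Br)[CH2:5][CH2:1][CH:3]=[C:7](C)[CH2:4]1` has a six-membered ring. Read the rest of the diene too: C3-C7 rises to a double bond, while C1-C3 and C7-C4 drop to single bonds, as does C2-C5 in the dienophile.

What is changed? In the second member the diene is `[CH2:1]=[CH:3][C:7](=[CH2:4])C(F)(F)F`, with a trifluoromethyl group on C7 in place of the methyl group. Where does that group sit? C7 forms no new bond, but it stands next to C4, which does.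

What should such a change do to the barrier? The forecaster reasoned that the barrier would depend mainly on how readily the diene would give electron density to the dienophile. The forecaster reasoned that a methyl group would push density into the diene and narrow the gap to the dienophile's acceptor orbital. The forecaster thought that a trifluoromethyl group would drain density from the diene and widen that gap. The forecaster also expected the size of the trifluoromethyl group to work in the same direction. The forecaster concluded that the methyl member would have the lower barrier, and that it could put a figure on the gap.

The level is ωB97M-V/def2-TZVP//B3LYP-D3(BJ)/def2-SVP in the gas phase and the energies are given in electronic energy, unless something else is named; a barrier is counted from the separated molecules. Each member's transition state is the exo one; the endo paths are not compared here. On the direction of the effect, the blind forecast that the methyl member would have the lower barrier does not hold: the barrier in electronic energy above the separated molecules at ωB97M-V/def2-TZVP//B3LYP-D3(BJ)/def2-SVP in the gas phase for the trifluoromethyl member, 16.1 kcal/mol, is lower than that for the methyl member, 17.8 kcal/mol. The blind forecast of 4.0 kcal/mol for the gap by which the methyl member would lie below the other, both barriers taken in electronic energy above the separated molecules at ωB97M-V/def2-TZVP//B3LYP-D3(BJ)/def2-SVP in the gas phase, came out 5.7 kcal/mol too large. Going from the methyl member to the trifluoromethyl member, the barrier in electronic energy above the separated molecules at ωB97M-V/def2-TZVP//B3LYP-D3(BJ)/def2-SVP in the gas phase of the trifluoromethyl member lies 1.7 kcal/mol below that of the methyl member.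

Now look inside the transition states. Bond orders are Wiberg bond orders in the IAO basis and charges are IAO charges, at B3LYP-D3(BJ)/def2-SVP. The bond to ask about next is C4-C2, at the carbon beside the changed group. How far has it come, set against C1-C5? At the transition state of the methyl member, C4-C2 is less advanced than C1-C5. At the transition state of the trifluoromethyl member, C4-C2 is less advanced than C1-C5.

Where on the path do you stand at that point? The transition state is early in both members. And the charges on the four carbons that take up the new bonds, with the progress of those bonds? The two members are about the same in the mean share of their change in bond order that the two forming bonds have made, the charge on C1, the charge on C4, the charge on C5, the charge on C2 and the synchronicity, all at the transition state.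

Where does the step end? The reaction energy in electronic energy between the separate, relaxed molecules of the two sides at ωB97M-V/def2-TZVP//B3LYP-D3(BJ)/def2-SVP in the gas phase for the trifluoromethyl member, -53.6 kcal/mol, is lower than that for the methyl member, -51.1 kcal/mol. Last, set this beside the barriers you already have: the barrier in electronic energy above the separated molecules at B3LYP-D3(BJ)/def2-SVP in the gas phase for the trifluoromethyl member, 9.3 kcal/mol, is lower than that for the methyl member, 10.7 kcal/mol.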